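`CC(C)(C)[N+:1](=[CH2:5])[O-:3].c1coc([C:2]#[CH:8])n1`

Reading the drawing, the nitrone carbon C5 is a bare methylene end with only hydrogens on it. N1, next to it, carries a tert-butyl group, and O3 is the other end of the dipole. On the alkyne, C8 bears one hydrogen and C2 bears an oxazole ring, joined through the ring carbon between its oxygen and nitrogen. The step as drawn is `CC(C)(C)[N+:1](=[CH2:5])[O-:3].c1coc([C:2]#[CH:8])n1>>CC(C)(C)[N:1]1[CH2:5][C:2](c2ncco2)=[CH:8][O:3]1`.

The step drawn here, read from left to right, is a 1,3-dipolar cycloaddition of a nitrone to an alkyne.

The new bonds are C5-C2, at the carbon with the oxazole ring, and O3-C8. The product is a five-membered ring.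

The forecaster reasoned that the small nitrone carbon would approach freely and that the tert-butyl group would stay clear of the forming bonds. It reasoned that the oxazole ring would lower the empty orbital of the alkyne and would stabilise charge at C2. The larger end of the dipole meeting the substituted end of the alkyne should cost a small amount. The forecaster judged that these effects would roughly cancel and that the barrier would be an ordinary one for a mildly activated alkyne. The forecaster reasoned that two pi bonds would be traded for two sigma bonds. The new ring should cost next to nothing in tension, and the remaining double bond should stay conjugated with the oxazole ring and the ring oxygen. The step should therefore release energy.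

For the numbers, energies are given in electronic energy at ωB97M-V/def2-TZVP//B3LYP-D3(BJ)/def2-SVP in the gas phase and a barrier is counted from the separated molecules, unless something else is named. The calculation finds a 7.4 kcal/mol barrier in electronic energy above the separated molecules at ωB97M-V/def2-TZVP//B3LYP-D3(BJ)/def2-SVP in the gas phase. The blind forecast of 15.0 kcal/mol for the barrier in electronic energy above the separated molecules at ωB97M-V/def2-TZVP//B3LYP-D3(BJ)/def2-SVP in the gas phase lies 7.6 kcal/mol over the calculated value.

That figure is one kind of energy among several. Zero-point energy is the vibrational energy that a molecule keeps even in its lowest vibrational state. With that term included, the saddle point comes out at an 8.7 kcal/mol barrier in electronic energy with zero-point energy above the separated molecules at ωB97M-V/def2-TZVP//B3LYP-D3(BJ)/def2-SVP in the gas phase. Enthalpy brings an 8.3 kcal/mol barrier in enthalpy above the separated molecules at ωB97M-V/def2-TZVP//B3LYP-D3(BJ)/def2-SVP in the gas phase. Free energy brings a 21.1 kcal/mol barrier in free energy (harmonic, 1 atm) above the separated molecules at ωB97M-V/def2-TZVP//B3LYP-D3(BJ)/def2-SVP in the gas phase. The Grimme treatment of the low modes gives a 22.3 kcal/mol barrier in free energy (low modes after Grimme, 1 atm) above the separated molecules at ωB97M-V/def2-TZVP//B3LYP-D3(BJ)/def2-SVP in the gas phase. A change of standard state gives a 19.2 kcal/mol barrier in free energy (harmonic, 1 M) above the separated molecules at ωB97M-V/def2-TZVP//B3LYP-D3(BJ)/def2-SVP in the gas phase. Both changes at once give a 20.4 kcal/mol barrier in free energy (low modes after Grimme, 1 M) above the separated molecules at ωB97M-V/def2-TZVP//B3LYP-D3(BJ)/def2-SVP in the gas phase.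

Paired up before the reaction, the two molecules show a 14.9 kcal/mol barrier in electronic energy above the complex of the two partners at ωB97M-V/def2-TZVP//B3LYP-D3(BJ)/def2-SVP in the gas phase. The same starting point in free energy shows a 17.5 kcal/mol barrier in free energy (harmonic, 1 atm) above the complex of the two partners at ωB97M-V/def2-TZVP//B3LYP-D3(BJ)/def2-SVP in the gas phase. Counted from the complex of the two partners the barrier in electronic energy at B3LYP-D3(BJ)/def2-SVP in the gas phase is 9.7 kcal/mol higher than counted from the separated molecules. The depth of the complex is no sharp number here: in a double-zeta basis close partners borrow each other's basis functions, and that lowers both the complex and the transition state by a few kcal/mol against the separated molecules.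

Now the far end of the path. The step closes with a reaction energy of -48.8 kcal/mol in electronic energy between the minima at the two ends of the path at ωB97M-V/def2-TZVP//B3LYP-D3(BJ)/def2-SVP in the gas phase. The separated species show a reaction energy of -56.4 kcal/mol in electronic energy between the separate, relaxed molecules of the two sides at ωB97M-V/def2-TZVP//B3LYP-D3(BJ)/def2-SVP in the gas phase. The blind forecast of -47.0 kcal/mol for the reaction energy in electronic energy between the separate, relaxed molecules of the two sides at ωB97M-V/def2-TZVP//B3LYP-D3(BJ)/def2-SVP in the gas phase lies 9.4 kcal/mol over the calculated value.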